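`Br[c:7]1o[cH:8][cH:4][cH:1]1.Fc1cc(F)cc([CH:9]=[O:5])c1`

Let us begin at the board with the ring of reacting atoms at the saddle point, six atoms in all, C7, C1, C4, C8, C9 and O5, in the step `Br[c:7]1o[cH:8][cH:4][cH:1]1.Fc1cc(F)cc([CH:9]=[O:5])c1>>Fc1cc(F)cc([C@@H:9]2[C@H:8]3O[C@:7](Br)([CH:1]=[CH:4]3)[O:5]2)c1`. The transition state in front of us is the endo one.

We read the left side slowly. In `Br[c:7]1[cH:1][cH:4][cH:8]o1` the bromine stands on C7, the ring oxygen joins C7 to C8, and C1 and C4 complete the five-membered ring. Then `[O:5]=[CH:9]c1cc(F)cc(F)c1` brings the aldehyde group, with C9 attached to the difluorophenyl ring and O5 attached to C9.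

Now the right side. C8-C9 forms. C7-O5 forms. That makes two new bonds, and the bromine stays on C7, which now carries both oxygens. C9-O5 drops to a single bond. C8-C4 drops to a single bond, and so does C1-C7. C4-C1 rises to a double bond, the one double bond left in the bicyclic product outside the difluorophenyl ring.

The step drawn here, read from left to right, is a hetero-Diels-Alder reaction of a diene with a heterodienophile.

The saddle point comes from an optimisation at B3LYP-D3(BJ)/def2-SVP, and the minima on both sides come from that level too. Every other level here is a single point on those structures. So we have questions to put on the board. How high is this barrier? How far does its number differ from level to level, and in which direction for each level?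

Energies are given in electronic energy at B3LYP-D3(BJ)/def2-SVP in the gas phase and a barrier is counted from the separated molecules, unless something else is named.

Take the shifts ahead of the barriers, beginning with the level that shares the basis set of the optimisation. In electronic energy in the gas phase, the change from B3LYP-D3(BJ)/def2-SVP to PBE0-D3(BJ)/def2-SVP//B3LYP-D3(BJ)/def2-SVP lowers the barrier, counted from the separated molecules, by 4.1 kcal/mol. Now we turn to the three levels with the other basis set, one after another. Next, in electronic energy in the gas phase, the change from B3LYP-D3(BJ)/def2-SVP to M06-2X/def2-TZVP//B3LYP-D3(BJ)/def2-SVP raises the barrier, counted from the separated molecules, by 1.9 kcal/mol. Then, in electronic energy in the gas phase, the change from B3LYP-D3(BJ)/def2-SVP to ωB97X-D/def2-TZVP//B3LYP-D3(BJ)/def2-SVP raises the barrier, counted from the separated molecules, by 3.5 kcal/mol. Finally, in electronic energy in the gas phase, the change from B3LYP-D3(BJ)/def2-SVP to ωB97M-V/def2-TZVP//B3LYP-D3(BJ)/def2-SVP moves the barrier, counted from the separated molecules, by 0.0 kcal/mol: the two values count as about the same.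

Now we write the barriers themselves on the board, in the same order of levels. The starting value is a barrier of 23.1 kcal/mol at B3LYP-D3(BJ)/def2-SVP in the gas phase, in electronic energy, above the separated molecules. Beside it we put a barrier of 19.0 kcal/mol at PBE0-D3(BJ)/def2-SVP//B3LYP-D3(BJ)/def2-SVP in the gas phase, in electronic energy, above the separated molecules. The next entry is a barrier of 25.0 kcal/mol at M06-2X/def2-TZVP//B3LYP-D3(BJ)/def2-SVP in the gas phase, in electronic energy, above the separated molecules. Under that comes a barrier of 26.6 kcal/mol at ωB97X-D/def2-TZVP//B3LYP-D3(BJ)/def2-SVP in the gas phase, in electronic energy, above the separated molecules. The closing entry of this column is a barrier of 23.1 kcal/mol at ωB97M-V/def2-TZVP//B3LYP-D3(BJ)/def2-SVP in the gas phase, in electronic energy, above the separated molecules.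

Now the other end of the path, the bicyclic product set against the two molecules we started from. What do we write there, level by level? The starting value is a reaction energy of 7.5 kcal/mol at B3LYP-D3(BJ)/def2-SVP in the gas phase, in electronic energy, between the separate, relaxed molecules of the two sides. Beside it we put a reaction energy of -0.4 kcal/mol at PBE0-D3(BJ)/def2-SVP//B3LYP-D3(BJ)/def2-SVP in the gas phase, in electronic energy, between the separate, relaxed molecules of the two sides. The next entry is a reaction energy of 4.0 kcal/mol at M06-2X/def2-TZVP//B3LYP-D3(BJ)/def2-SVP in the gas phase, in electronic energy, between the separate, relaxed molecules of the two sides. Under that comes a reaction energy of 6.0 kcal/mol at ωB97X-D/def2-TZVP//B3LYP-D3(BJ)/def2-SVP in the gas phase, in electronic energy, between the separate, relaxed molecules of the two sides. The closing entry is a reaction energy of 1.3 kcal/mol at ωB97M-V/def2-TZVP//B3LYP-D3(BJ)/def2-SVP in the gas phase, in electronic energy, between the separate, relaxed molecules of the two sides.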